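`C/[C:7]([CH:6]=[CH2:4])=[C:1](/N)O`

An amino group and a hydroxyl group sit on C1 and a methyl group sits on C7 in the reaction as drawn, `C/[C:7]([CH:6]=[CH2:4])=[C:1](/N)O>>C[C:7]1=[CH:6][CH2:4][C:1]1(N)O`. A class here gathers steps in which the same bonds change; in this step a carbon-carbon bond forms, a carbon-carbon single bond becomes a double bond and two carbon-carbon double bonds become single bonds; its fellow members are steps that start from one molecule, from a public data set, recomputed here. Membership goes by the changing bonds and by which of them share an atom, not by what else the molecule bears; the largest member has 10 non-hydrogen atoms.

The reactant is an open-chain conjugated diene, a row of four carbons C1, C7, C6 and C4, with double bonds at C1-C7 and C6-C4 and a single bond at C7-C6. C1 and C7 carry no hydrogen, C6 carries one, and C4 is a methylene end with two. The two ends of the row, C1 and C4, are the atoms that meet. C1-C4 forms, C1-C7 drops to a single bond, C7-C6 rises to a double bond, and C6-C4 drops to a single bond. The product is a cyclobutene, with a new ring of four carbons. In it C1 is a saturated ring carbon bearing the amino and hydroxyl groups, C4 is a ring methylene, and C6, with its hydrogen, and C7, with its methyl group, carry the ring's double bond.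

Both barriers are electronic energies in the gas phase, counted from the minimum at the reactant end of the path, on geometries from B3LYP-D3(BJ)/def2-SVP. From B3LYP/def2-SVP to B3LYP-D3(BJ)/def2-SVP this step's barrier goes from 44.2 kcal/mol to 43.9 kcal/mol: by -0.3 kcal/mol. Over 388 steps of the class, computed alike, that change has a median of -0.5 kcal/mol; its middle eight tenths run from -1.2 kcal/mol to +0.1 kcal/mol: this step lies inside that span. In the median the class hardly moves, by -0.5 kcal/mol: what matters is the allowance; the barrier at B3LYP-D3(BJ)/def2-SVP of a next step computed alike is estimated by its barrier at B3LYP/def2-SVP with the class's median added, give or take 0.7 kcal/mol: eight of ten or more of the counted steps lay inside. Taken as it is, this step's barrier at B3LYP/def2-SVP misses the one at B3LYP-D3(BJ)/def2-SVP by 0.3 kcal/mol; with the median added the sum reads 43.7 kcal/mol and misses by 0.2 kcal/mol: within the allowance. This step belongs to the 388 steps counted.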